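What changes between the two sides of this step, atom by atom?

Start with the groups at the reacting atoms. In `C[C:1]#[C:6]C`, an alkyne, C1 and C6 are joined by a triple bond, and each carries one methyl group. In `C[B:9](Cl)[Cl:3]`, B9 carries a methyl group and two chlorine atoms, one of which is Cl3. The right side is a single molecule, the alkene `C/[C:1](=[C:6](\C)[Cl:3])[B:9](C)Cl`.

The step drawn here, read from left to right, is a haloboration of an alkyne, boron and the halogen adding to one side over four centres.

Two bonds are new on the product side: C1-B9 and C6-Cl3. One is gone: B9-Cl3, with Cl3 passing from B9 to C6. C1-C6, triple on the left, is double on the right. On the product side, C1 bears a methyl group and B9, C6 bears a methyl group and Cl3, and B9 also bears a methyl group and one chlorine atom. The double bond is drawn with B9 and Cl3 on one side and the two methyl groups on the other.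

Both levels are run on one set of geometries, from B3LYP-D3(BJ)/def2-SVP; by reaction energy is meant the difference between the separate, relaxed molecules of the two sides; electronic energies in the gas phase are used throughout. At M06-2X/def2-TZVP this step's reaction energy is -8.7 kcal/mol; at ωB97M-V/def2-TZVP it is -10.4 kcal/mol: a shift of -1.7 kcal/mol. For this class (62 counted steps), the shift has a median of -1.2 kcal/mol, eight of ten from -1.7 kcal/mol to -0.5 kcal/mol; this step, one of those counted, lies at the lower end of that span. With a further step of this class in hand, take 1.2 kcal/mol off the value at M06-2X/def2-TZVP, and the result estimates that step's reaction energy at ωB97M-V/def2-TZVP, give or take 0.7 kcal/mol (how far that span reaches from its median); it is the shift's spread that the margin measures: how near either level comes to the true value is another matter. This step by the rule: -8.7 kcal/mol less 1.2 kcal/mol comes to -9.9 kcal/mol, against -10.4 kcal/mol at ωB97M-V/def2-TZVP; the difference, 0.5 kcal/mol, is inside the margin.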